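How high is the barrier of this step, `[CH:8]#[N+:6][O-:9].O=C1CC[CH:4]=[C:1]1Br>>O=C1CC[C@H:4]2[O:9][N:6]=[CH:8][C@@:1]12Br`, and how far does that height differ from one setting to the next?

Start with the ring of atoms in which the bonds change: C8, N6 and O9 from one partner and C1 and C4 from the other, five atoms in all, closed into a ring at the transition state. Now take the partners one at a time and see what each brings to that ring. The first is a chain of three heavy atoms. C8 carries one hydrogen and is joined to N6 by a triple bond, N6 bears a formal positive charge, and O9, at the other end of the chain, bears a formal negative charge. The second partner is a five-membered ring ketone. Walk round it from the carbonyl carbon and you pass two methylene carbons, then C4, which carries one hydrogen, then C1, which carries the bromine and is bonded back to the carbonyl carbon. C1 and C4 share the one carbon-carbon double bond of that ring. The two ends of the chain, C8 and O9, are the atoms that attach to those two carbons, and the product as drawn says which goes where: C8 on C1, O9 on C4. So C8-C1 forms and O9-C4 forms in the same step. C8-N6 drops to a double bond, and C1-C4 drops to a single bond. The product has two five-membered rings that share two carbons, and C1 keeps its bromine while the carbonyl group stays as it was. What remains to ask is what it costs to reach the ring of the transition state.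

Each number in a solvent rests on single points at the gas-phase geometries, in electronic energy at B3LYP-D3(BJ)/def2-SVP, and is set against the gas phase; the barrier is counted from the complex of the two partners; up to 0.5 kcal/mol counts as about the same. The calculation finds a barrier of 18.1 kcal/mol in the gas phase. With the conductor-like model, acetonitrile lowers the barrier by 0.4 kcal/mol; toluene lowers it by 0.2 kcal/mol: both count as about the same as in the gas phase. With SMD, acetonitrile lowers the barrier by 0.8 kcal/mol; toluene lowers it by 0.1 kcal/mol: the second counts as about the same as in the gas phase. The conductor-like model and SMD lie within 0.5 kcal/mol of each other in the barrier, for each solvent. The charges are IAO charges. The labelled atoms are C8, N6 and O9 of the three-atom chain and C1 and C4 of the ring ketone, and at them C8-C1 and O9-C4 form while C8-N6 drops to a double bond and C1-C4 drops to a single bond. The labelled atoms bear 0.24 e less charge, whatever its sign, at the transition state than at the reactant end of the path. Take 100 steps computed alike whose labelled atoms bear over 0.10 e less charge, signs aside, at the transition state: acetonitrile in the conductor-like model lowers the barrier in 31 of them, leaves it about the same in 36 and raises it in 33; this step is among the 36 with about the same barrier; in SMD acetonitrile lowers this step's barrier.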